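`[Rh+2:3]<-1<-2<-3<-4([O:6]C(C(C)(C)C)=[O:4])(<-[n:5]5c(c6ccccc6nc5-c5nccc[cH:1]5)NC(Nc5ccccc5)=O)<-[cH]5[cH]1[cH]2[cH]3[cH-]54`

We begin next to the metal, where N5 of the quinazoline sits on Rh3 beside two other groups: `[Rh+2:3]<-1<-2<-3<-4([O:6]C(C(C)(C)C)=[O:4])(<-[n:5]5c(c6ccccc6nc5-c5nccc[cH:1]5)NC(Nc5ccccc5)=O)<-[cH]5[cH]1[cH]2[cH]3[cH-]54>>[Rh+2:3]<-1<-2<-3<-4<-5([c:1]6c(nccc6)-c6[n:5]1c(c1ccccc1n6)NC(=O)Nc1ccccc1)(<-[O:6]=C(C(C)(C)C)[OH:4])<-[cH]1[cH-]2[cH]3[cH]4[cH]51`

In the starting complex Rh3 bears cyclopentadienyl and pivalate. The start is the form with one arm of the carboxylate free, and the cost of reaching it from the chelate is not counted. On the quinazoline, a urea stands on one carbon beside N5 and a pyridine ring on the other, and C1 of that pyridine ring carries H1. The drawing leaves it out, but at the start C1 is in contact with Rh3. What happens here is a carbon-hydrogen cleavage at rhodium in which a bound carboxylate takes the hydrogen. By the drawing, Rh3-C1 and H1-O4 form, and C1-H1 breaks. The new ring has five members: Rh3, N5, two carbons and C1. Both geometries and energies come from a neural network potential, OrbMol v2. We turn to the forecast, made by a forecaster who had the drawing, the type of step and a note on the start, and no number.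

The forecaster took the step as a concerted, base-assisted cleavage, with the pivalate held through O6 while O4 swung toward H1 and C1 closed onto the cationic metal. It reckoned that the five-membered chelate through N5 and C1 carried little ring strain, and that the contact already present between C1 and Rh3 had paid much of the reorganisation cost. The positive charge, the electron-poor pyridine ring and the electron-rich base all pointed to an easy transfer of H1. Against this it weighed a hydrogen bond from the urea to the carboxylate oxygen, which could hold O4 back, and some crowding with the cyclopentadienyl ring, and it settled on a moderate barrier. It judged the end modestly downhill, trading a carboxylate-metal bond for a strong metal-aryl bond with the neutral acid still attached through its carbonyl oxygen. It placed the saddle point fairly central, with the metal-carbon bond almost formed and the hydrogen transfer well advanced.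

Now for the calculation. The system bears one positive charge in all, and the counterion was left out. OrbMol v2 was fitted to ωB97M-V/def2-TZVPD, and a small network trained at this level on similar steps corrected its electronic energies. Electronic energies include no zero-point energy, while a hydrogen moves in this step. Energies are gas-phase electronic energy, counted from the starting minimum. We read off a barrier of 8.3 kcal/mol. The path started from a single starting conformer. The guess of 12.0 kcal/mol for the barrier proved 3.7 kcal/mol too high. Counted from the start, the final form is 8.2 kcal/mol lower, and the same profile gives a barrier that comes to 16.5 kcal/mol for the way back. The forecast of -4.0 kcal/mol for the end minus the start came out 4.2 kcal/mol too high.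

We turn to the atoms on the board. Rh3-C1 goes from 2.54 Å in the starting form to 2.19 Å at the top of the barrier and to 2.01 Å in the final form. The guess for Rh3-C1 in the transition state, 2.17 Å, was 0.02 Å too short. C1-H1 is 1.09 Å in the starting form and 1.30 Å at the top of the barrier. On C1-H1 at the saddle the forecaster said 1.36 Å, which is 0.06 Å too long. H1-O4 runs from 1.35 Å at the top of the barrier to 0.98 Å in the final form, and the angle C1-H1-O4 measures 169° at the top of the barrier. Rh3-O6 comes to 2.08 Å at the top of the barrier, against 2.03 Å in the starting form and 2.14 Å in the final form. At the top of the barrier the angle O6-Rh3-C1 comes to 101°, and the angle N5-Rh3-C1 moves from 77° at the top of the barrier to 79° in the final form. The remaining steps of the cycle were not calculated.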